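Which groups sit on the reacting atoms of `CC(=O)[N-:1]/[N+:3](C)=[N:7]/C.C1COC([C:9]#[CH:6])O1>>CC(=O)[N:1]1[N:3](C)[N:7](C)[CH:6]=[C:9]1C1OCCO1`? In `CC(=O)[N-:1]/[N+:3](C)=[N:7]/C` a chain of three nitrogens runs N1, N3, N7. N1 bears an acetyl group and a formal negative charge, and the carbonyl carbon of that group stands directly next to it. N3, the middle atom of the chain, bears a methyl group and a formal positive charge. N7 bears a methyl group of its own and is double-bonded to N3.

And the other partner? In `C1COC([C:9]#[CH:6])O1` a carbon-carbon triple bond, C6-C9, stands at the end of the molecule. C6 bears one hydrogen. C9 bears a ring carbon that stands between two oxygens. That ring has five members, two oxygens and three carbons.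

As drawn, from left to right, this step is a 1,3-dipolar cycloaddition of an azimine to an alkyne.

Which new bonds arise between the two molecules? Two bonds form: N7-C6 and N1-C9. The methyl-bearing end of the azimine joins the alkyne carbon that bears the hydrogen. The acetyl-bearing end joins the alkyne carbon that bears the oxygen ring. N3 takes no new bond; it keeps its methyl group and stands between the two nitrogens that do.

What becomes of the bonds already present? As drawn, no bond breaks in this step. N7-N3 drops to a single bond. C6-C9, a triple bond in the alkyne, stands as a double bond in the product.

What does the product look like? The structure `CC(=O)[N:1]1[N:3](C)[N:7](C)[CH:6]=[C:9]1C1OCCO1` holds a five-membered ring, with N1, N3, N7, C6 and C9 in turn. Three nitrogens and two carbons make up that ring. N1 still bears the acetyl group, N3 and N7 still bear their methyl groups, C6 still bears its hydrogen, and C9 still bears the oxygen ring. The two methyl-bearing nitrogens are neighbours in the ring, and the acetyl-bearing nitrogen and the carbon with the oxygen ring are neighbours too. The product is drawn with no formal charge on any atom.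

A bond's progress is the share made of its change in Wiberg bond order from end to end of the path; the energies, electronic, in the gas phase, at B3LYP-D3(BJ)/def2-SVP, count from the complex of the two partners. The step has a barrier of 16.3 kcal/mol and a reaction energy of -50.0 kcal/mol. At the saddle point N7-C6 measures 2.03 Å (bond order 0.39) and N1-C9 measures 2.26 Å (bond order 0.27).

On the mean the two forming bonds have come 30% of their way at the saddle point; the 158 steps of its class computed alike show a median of 30%, eight of ten between 28% and 32%: this step lies inside that span. Cut in two at their median reaction energy, -51.5 kcal/mol, these steps stand so: the more downhill half has its saddle points at a median of 29%, the other half at 30%: within a point of each other: in this class the two halves do not part; this step is of the less downhill half. Beside two other classes computed alike, from the most downhill on, each with its median reaction energy and the median of how far the bonds have come at its saddle points: this step's class, 158 steps: -51.5 kcal/mol, 30%; a propargyl Claisen-type [3,3]-sigmatropic rearrangement to an allene, 120 steps: -24.9 kcal/mol, 38%; a cheletropic loss of sulfur dioxide from a 3-sulfolene to a diene, 408 steps: +1.1 kcal/mol, 54%. Within 2 points of the median of this step's class: there lie eight of ten or more of its steps, and so much a next step of the class has to allow for. At the more reliable ωB97M-V/def2-TZVP the median reaction energy for the cheletropic loss of sulfur dioxide from a 3-sulfolene to a diene would be about +14 kcal/mol in place of +1.1 kcal/mol.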